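The groups at the reacting atoms can be read directly from the step as drawn, `CCC(=O)c1ccc(/[C:2]([N:6]=[N+:7]=[N-:3])=[N:4]\C)cc1>>CCC(=O)c1ccc(-[c:2]2[n:6][n:7][n:3][n:4]2C)cc1`. C2 carries a benzene ring, and the position opposite C2 on that ring holds a propanoyl group. The same carbon is joined by a single bond to N6 and by a double bond to N4. N4 bears a methyl group, and the drawn geometry of this double bond places the methyl group on the same side as the benzene ring, opposite the azide chain. That chain runs from N6 through N7 to N3, with a formal positive charge on N7 and a formal negative charge on N3. Read along the atoms, N4, C2, N6, N7 and N3 make up an open chain of five atoms, and its two ends are N4 and N3. Joining these ends closes a ring. The new bond is N4-N3, the one bond that forms in this step, and no bond breaks outright. The product `CCC(=O)c1ccc(-[c:2]2[n:6][n:7][n:3][n:4]2C)cc1` holds a five-membered ring of one carbon and four nitrogens, and both formal charges are gone. Other bonds change order on the way, as the new ring becomes aromatic. C2-N6, a single bond in the open chain, gains double-bond character. N4-C2, a double bond as drawn, becomes a ring bond, and N6-N7 and N7-N3, also drawn double, become ring bonds as well. The methyl group stays on N4, now a ring atom next to C2, the benzene ring stays on C2, and the propanoyl group is untouched. How high is the barrier to this ring closure?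

Energies are electronic, at B3LYP-D3(BJ)/def2-SVP; the barrier is counted from the minimum at the reactant end of the path; each number in a solvent rests on single points at the gas-phase geometries and is set against the gas phase; 0.5 kcal/mol or less counts as about the same. For the ring closure the calculation finds a barrier of 13.1 kcal/mol in the gas phase. Acetonitrile lowers the barrier by 0.6 kcal/mol in the conductor-like model and lowers it by 1.3 kcal/mol in SMD. Toluene lowers the barrier by 0.3 kcal/mol in the conductor-like model and lowers it by 1.0 kcal/mol in SMD: the first counts as about the same as in the gas phase. Between the two solvents in the conductor-like model the barrier differs by 0.3 kcal/mol, which counts as about the same. Charges are IAO charges. The labelled atoms are, as drawn, the carbon C2 and the nitrogens N3, N4, N6 and N7, and the bonds that change at them are N4-N3, which forms, and C2-N6, N4-C2, N6-N7 and N7-N3, which change order. The labelled atoms bear 0.24 e less charge, whatever its sign, at the transition state than at the reactant end of the path. Take 100 steps computed alike whose labelled atoms bear over 0.10 e less charge, signs aside, at the transition state: acetonitrile in the conductor-like model lowers the barrier in 31 of them, leaves it about the same in 36 and raises it in 33; this step is among the 31 with the lower barrier; in SMD acetonitrile lowers this step's barrier.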